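A: One bond has to be made in `c1ccc(-c2cc[n:9][c:5]([N:8]=[N+:1]=[N-:6])c2)nc1>>c1ccc(-c2cc[n:9]3[n:6][n:1][n:8][c:5]3c2)nc1`: N9-N6. None has to be broken.

B: Then what of C5-N8 and N1-N6? Both stand in the new ring as drawn.

A: Bond orders are Wiberg bond orders in the IAO basis. Counted that way, C5-N8 and N1-N6 also change in this step, although in the product's Kekulé form N1-N6 is still drawn double, while N8-N1 drops to single and C5-N8 rises to double.

B: Read the left side for me. What is joined to what?

A: A six-membered ring holds N9, and C5 is its neighbour in that ring. C5 carries the azide chain, which runs from N8 through N1 to N6. N1 bears the formal plus charge and N6 the formal minus charge. A second pyridine ring stands on the ring carbon opposite N9, and none of its bonds is on the list of changes.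

B: So joining N6 to N9 closes a ring through N9, C5, N8, N1 and N6. And the right side?

A: The right side has a five-membered ring fused to the six-membered ring. That new ring holds four nitrogen atoms and one carbon atom. N9 and C5 are the two atoms shared by the rings. N6 is now bonded to N9 and N1, and N8 to N1 and C5. Both sides hold the same atoms, no hydrogen changes place, and the right side shows no formal charges.

As drawn, from left to right, this step is an azide-tetrazole ring closure.

B: That leaves the open questions. Where does the transition state lie, how high is it, and how many stages does the path have?

A: Then we walk the path from the reactant end. The level is B3LYP-D3(BJ)/def2-SVP in the gas phase and the energies are given in electronic energy, unless something else is named; a barrier is counted from the minimum at the reactant end of the path.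

B: Start on the climb. What stands between N9 and N6 there?

A: In the calculation, at 26% of the stretch of the path in which the bonds change the electronic energy at B3LYP-D3(BJ)/def2-SVP in the gas phase is 18.7 kcal/mol above the minimum at the reactant end of the path, with N9-N6 at 2.21 Å (bond order 0.23).

B: Now the saddle point. Where on the path do we find it?

A: The transition state lies at 47% of the stretch of the path in which the bonds change, and judged by how far the bond changes have come, the transition state is early.

B: How high is it?

A: The computed climb is a 20.3 kcal/mol barrier in electronic energy above the minimum at the reactant end of the path at B3LYP-D3(BJ)/def2-SVP in the gas phase, with a 19.9 kcal/mol barrier in electronic energy above the minimum at the reactant end of the path at ωB97M-V/def2-TZVP//B3LYP-D3(BJ)/def2-SVP in the gas phase beside it.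

B: And the number of stages?

A: The path runs in one stage.

B: Go on to the next point along the path. Look at the gap between N9 and N6 again.

A: On the computed path, at 51% of the stretch of the path in which the bonds change the electronic energy at B3LYP-D3(BJ)/def2-SVP in the gas phase is 20.2 kcal/mol above the minimum at the reactant end of the path, with N9-N6 at 1.94 Å (bond order 0.49). The point at 51% of that stretch is not the path's end: its energy stands 19.8 kcal/mol above the minimum at the product end of the path. The step has a reaction energy in electronic energy between the minima at the two ends of the path at B3LYP-D3(BJ)/def2-SVP in the gas phase that comes to 0.4 kcal/mol.

B: Where along the stretch does N9-N6 reach its midpoint?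

A: N9-N6 is half changed at 60% of the stretch of the path in which the bonds change. On the same geometries the more reliable ωB97M-V/def2-TZVP gives this step a reaction energy of -5.1 kcal/mol. In electronic energy the step is therefore downhill, not uphill.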